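`COC(=O)[C@@:4]12[C@H](c3cccs3)C[C@@H:7]([CH:8]=[CH:3]1)[O:9][C:6]2=O`

What becomes of the bonds C4-C6 and C7-O9 in the step `COC(=O)[C@@:4]12[C@H](c3cccs3)C[C@@H:7]([CH:8]=[CH:3]1)[O:9][C:6]2=O>>COC(=O)[C:4]1=[CH:3][CH:8]=[CH:7]C[C@H]1c1cccs1.O=[C:6]=[O:9]`?

The step drawn here, read from left to right, is a retro-Diels-Alder loss of carbon dioxide from the bicyclic adduct of a 2-pyrone and an alkene.

C4-C6 breaks and C7-O9 breaks, and no two atoms that stand unconnected in the reactant are joined on the product side. The reactant, `COC(=O)[C@:4]12[CH:3]=[CH:8][C@H:7](C[C@H]1c1cccs1)[O:9][C:6]2=O`, is a bicyclic lactone with C4 and C7 as its bridgeheads and three bridges of two atoms each between them. One bridge is the lactone unit of C6 and O9, with C6 as the carbonyl carbon. The second is the alkene unit of C3 and C8. The third consists of a methylene carbon and a carbon that bears a thiophene ring through the ring's position next to sulfur.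

The lactone bridge leaves as `O=[C:6]=[O:9]`, carbon dioxide: C6 keeps its carbonyl oxygen, and O9-C6 rises to a double bond. The other six ring carbons make up the carbocyclic ring of `COC(=O)[C:4]1=[CH:3][CH:8]=[CH:7]C[C@H]1c1cccs1`, a cyclohexadiene. In that ring, C4-C3 rises to a double bond and C8-C7 rises to a double bond, while C3-C8 drops to a single bond. The methyl ester group on C4 is thereby a substituent of the diene, and the thiophene-bearing carbon is the ring neighbour of C4. C4 and C7 are stereocentres in the reactant and alkene carbons in the product, where C7 bears one hydrogen.

The class is one in which one molecule becomes two; both reaction energies are differences between the separate, relaxed molecules of the two sides, product side less reactant side; a single level serves throughout, B3LYP-D3(BJ)/def2-SVP in the gas phase, for geometries and harmonic frequencies too. In electronic energy the reaction energy is -11.2 kcal/mol, with zero-point energy -14.3 kcal/mol: this step's correction comes to -3.1 kcal/mol. The correction is a change in zero-point energy, the energy that every vibration keeps even at absolute zero: one molecule ends as two, so some vibrations have turned into free motion, and the product side holds less zero-point energy. For the 8,144 computed steps of whatever class in which one molecule becomes two, the largest with 24 non-hydrogen atoms, the median correction is -3.8 kcal/mol, four in five from -5.0 kcal/mol to -2.4 kcal/mol; a step of an unknown class can go by this: take 3.8 kcal/mol off its electronic reaction energy, give or take 1.4 kcal/mol. The 384 steps counted for this class have their median correction at -3.6 kcal/mol, and four in five of the corrections lie between -3.8 kcal/mol and -3.1 kcal/mol; the step told here stands at the upper end of that range. On a further step of the class the estimate of the reaction energy with zero-point energy is its electronic reaction energy less 3.6 kcal/mol, give or take 0.5 kcal/mol (how far that range reaches from its median); what the margin covers is the correction's spread, not the error of a reaction energy. On this step, by the count of molecules alone, -11.2 kcal/mol less 3.8 kcal/mol gives -15.0 kcal/mol, 0.7 kcal/mol from the computed -14.3 kcal/mol: inside the count's margin of 1.4 kcal/mol. The class's rule on this step: -11.2 kcal/mol less 3.6 kcal/mol gives -14.8 kcal/mol, 0.5 kcal/mol from the computed -14.3 kcal/mol, inside the class's margin of 0.5 kcal/mol; the nearer estimate is the class's.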